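The reaction as drawn is `C=[C:2](C)[O:1][CH2:7][NH2:4]>>[O:1]=[CH2:7].C=[C:2](C)[NH2:4]`: on the left stands one open-chain molecule in which C2 carries a methyl group and a methylene end joined to it by a carbon-carbon double bond, and O1 links C2 to the methylene carbon C7, which bears the amino group of N4. What changes in this step is this: a carbon-nitrogen bond forms, a carbon-nitrogen bond breaks, a carbon-oxygen bond breaks and a carbon-oxygen single bond becomes a double bond; the class of this step holds steps that start from one molecule, taken from two public data sets and computed anew, that share one pattern of such changes with it. The sorting looks at the changing bonds and at which of them share an atom, at nothing beyond in the molecule; the members hold up to 10 non-hydrogen atoms.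

The four reacting atoms make up the chain C2, O1, C7, N4, with C2 and N4 at its two ends and no bond between them in the reactant. C2 has three non-hydrogen neighbours: the methyl carbon, the methylene end and O1. C7 carries two hydrogens besides O1 and N4, and N4 carries two hydrogens besides C7. C2-N4 forms, joining the two ends of the chain. C2-O1 breaks and C7-N4 breaks, which parts the chain into two molecules. C7-O1 rises to a double bond. At the saddle point the reacting atoms form a ring of four atoms. The new C2-N4 bond gives `C=[C:2](C)[NH2:4]`, where C2 bears the amino group in place of the oxygen, and the new double bond gives formaldehyde, `[CH2:7]=[O:1]`, where O1 stands on C7 alone.

One level throughout, B3LYP-D3(BJ)/def2-SVP, gas phase, geometries and harmonic frequencies included; in this class one molecule passes through the saddle point; each barrier is taken from the minimum at the reactant end of the path. At absolute zero the vibrations still hold energy, the zero-point energy; its change up to the saddle point corrects the electronic barrier. -2.0 kcal/mol: that is the correction of this step, whose barrier is 59.5 kcal/mol in electronic energy and 57.5 kcal/mol with zero-point energy. In the 123 steps counted for this class the median correction is -1.9 kcal/mol, four in five from -2.9 kcal/mol to -1.2 kcal/mol; this step's correction lies inside that range. Taking 1.9 kcal/mol off the electronic barrier of each of these steps gave the one with zero-point energy to within 1.0 kcal/mol in at least four cases in five: the margin to keep. Checked on this step itself: 57.6 kcal/mol from the rule, 57.5 kcal/mol from the calculation, a distance of 0.1 kcal/mol, inside the margin.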